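The two reactants are `C[C:2](=O)[NH2:8]` and `C[CH:1](C)[C:9](=O)O`. In the amide, C2 is a carbonyl carbon that bears a methyl group and the amino nitrogen N8. In the acid, C1 is a carbon with one hydrogen and two methyl groups, and it is bonded to the carboxyl carbon C9, which carries a carbonyl oxygen and a hydroxyl group. The products are `C[C:2](=O)[CH:1](C)C` and `O=[C:9](O)[NH2:8]`. Setting the two sides next to each other gives the list of changes. C1-C2 forms and C9-N8 forms. C1-C9 breaks and C2-N8 breaks. The four reacting atoms make up a ring of four atoms at the transition state, and both carbonyl groups sit on atoms of that ring.

From the structures alone, the forecaster reasoned that an exchange of two single bonds within such a tight ring should suffer from poor orbital overlap. It reasoned that C1 has no lone pair to help it bridge the two carbonyl carbons. The carbonyl groups and the methyl groups on C1 were expected to help somewhat, but the forecaster concluded that the barrier should remain very high. For the geometry, the forecaster argued that C1-C9 would have to be stretched a great deal before C1 could bond to C2. The amide bond C2-N8 was thought to be stiffened by its neighbouring carbonyl group, and the forecaster expected it to be stretched less, since N8 could use its lone pair to bond to C9 while partly attached to C2. The forecaster therefore expected C1-C9 to have lost the greater share of its bond order at the saddle point.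

Bond orders (Wiberg, IAO basis) and IAO charges are ours, at B3LYP-D3(BJ)/def2-SVP on the geometries of the RGD1 data set. The saddle point and the energies are that set's own: electronic energies at B3LYP-D3/TZVP in the gas phase, each side as the set optimised it, each molecule on its own. The set assigned the saddle point to this reaction with a trained classifier, and it reports no path followed from it at a DFT level.

The optimised saddle point has lengths of 2.24 Å for C1-C2 and 1.49 Å for C9-N8 and 2.31 Å for C1-C9 and 1.59 Å for C2-N8 at the transition state. On the carbon-carbon bond that breaks, the forecast of 2.20 Å for C1-C9 is 0.11 Å shorter than the calculated value and counts as a hit. For the amide bond, the forecast of 1.95 Å for C2-N8 is 0.36 Å longer than the calculated value. The bond orders tell how much of each breaking bond remains: the bond order of C2-N8 at the transition state, 0.72, is larger than that of C1-C9, 0.29. Expressed as shares of the whole change, C1-C9 has made 70% of its change in bond order at the transition state, and C2-N8 has made 41% of its change in bond order. The blind forecast that C1-C9 would be further along than C2-N8 at the transition state has the numbers leaning in its favour: they put C1-C9 ahead, though not by enough on every measure for a firm call. Among the forming bonds, at the transition state, C9-N8 is further along than C1-C2. Over the whole ring, the four forming and breaking bonds have made 53% of their change in bond order on average at the transition state, and this is a central transition state.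

Now the energies. The calculation finds a barrier above the separate reactants that comes to 84.2 kcal/mol. Set against this height, the blind forecast of 72.0 kcal/mol for the barrier lies 12.2 kcal/mol under the calculated value. Between the two sides lies a 13.0 kcal/mol reaction energy. The way back faces a reverse barrier of 71.2 kcal/mol above the separate products.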